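The question: in the step `[H]/N=[C:1]([N:4]=[C:8]=O)\[C:2](C)=N\[H]>>[H]/N=[C:2](\C)[C:8](=O)[N:4]=[C:1]=N`, which bonds change between which atoms, and what does each reacting atom carry on either side?

C2-C8 has to be made and C1-C2 has to be broken. Its class: steps of two public data sets, computed anew, in which bonds between the same elements form, break and change their order in the same pattern.

The reactant is an open chain in which two imine carbons, C1 and C2, are joined by a single bond. C1 carries an imine nitrogen with its hydrogen and, through a single bond to N4, an isocyanate group: N4 is doubly bonded to C8, and C8 is doubly bonded to oxygen. C8 has these two neighbours alone. C2 carries a methyl group and another imine nitrogen with its hydrogen. No atom bears a formal charge as drawn, and neither molecule holds a ring as drawn.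

So C2, with its methyl group and its imine nitrogen, changes partner. C1-C2 breaks and C2-C8 forms, a new carbon-carbon bond to the isocyanate carbon. In the same step C1-N4 rises to a double bond and N4-C8 drops to a single bond. At the saddle point the reacting atoms C1, C2, C8 and N4 form a ring of four atoms.

In the product, C8 is a carbonyl carbon bearing the oxygen, N4 and C2. C1 now stands between N4 and its imine nitrogen, with a double bond to each: a carbodiimide unit. Both hydrogens stay on their nitrogens, and the methyl group stays on C2.

Barriers from the minimum at the reactant end of the path, in electronic energy, in the gas phase, on geometries optimised at B3LYP-D3(BJ)/def2-SVP. From B3LYP/def2-SVP to B3LYP-D3(BJ)/def2-SVP this step's barrier goes from 70.7 kcal/mol to 70.4 kcal/mol: by -0.3 kcal/mol. For that change the class's median is -0.6 kcal/mol over 135 steps computed alike; eight of ten lie between -1.4 kcal/mol and +0.3 kcal/mol; this step lies inside that span. In eight of ten or more of these steps the class's median, added to the barrier at B3LYP/def2-SVP, gave the barrier at B3LYP-D3(BJ)/def2-SVP to within 0.9 kcal/mol: on a next step of the class computed alike allow for that much. This step's own sum, 70.1 kcal/mol, misses its barrier at B3LYP-D3(BJ)/def2-SVP by 0.3 kcal/mol: within the allowance; without the median added the miss is 0.3 kcal/mol; this step is one of the 135 steps counted.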